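Student: When formic acid hands two hydrogens to this carbon-nitrogen double bond, which hydrogen moves at which point of the path, and how high is the barrier?

Tutor: Start with what the drawings show. The first partner is `O=[CH:8][OH:1]`. Its carbon C8 carries the hydrogen H8, a doubly bonded oxygen, and the oxygen O1, which in turn holds the hydrogen H1. The second partner is `[H]/[N:3]=[C:9](/C)O`. Its carbon C9 carries a methyl group and a hydroxyl group and is doubly bonded to N3, which has one hydrogen of its own. The products are `O=[C:8]=[O:1]` and `C[CH:9]([NH2:3])O`. From the drawings, C9-H8 forms and N3-H1 forms. C8-H8 breaks and O1-H1 breaks. C8-O1 rises to a double bond, and C9-N3 drops to a single bond. The six reacting atoms, O1, H1, N3, C9, H8 and C8, make up a ring in the transition state.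

A forecaster who saw only these structures worked out the following. The forecaster reasoned that the acid hydrogen should pass to nitrogen with ease. It reasoned that the methyl and hydroxyl groups on C9 would leave that carbon reluctant to take up H8, so the transfer of H8 was expected to be the hard part. The forecaster argued that the old bond to H8 would have to stretch before the new one could gain strength, so C8-H8 was expected to change before C9-H8. On the same reasoning the transition state was expected to be late. The forecaster pictured a path that would run in two stages, a shift of H1 and then a shift of H8. The forecaster also guessed a value for the barrier of such an uncatalysed transfer.

Now walk along the path. Two conventions come first: energies are given in electronic energy at B3LYP-D3(BJ)/def2-SVP in the gas phase, unless something else is named, and a barrier is counted from the complex of the two partners. Also, by bond order is meant the Wiberg bond order in the IAO basis, by charge the IAO charge.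

Look at the start of the stretch and ask where H1 stands between O1 and N3, and where H8 stands between C8 and C9. The calculation gives this answer: 3% into the stretch of the path in which the bonds change, the electronic energy at B3LYP-D3(BJ)/def2-SVP in the gas phase stands at 16.9 kcal/mol above the complex of the two partners; C9-H8 is 1.95 Å long (bond order 0.04), N3-H1 is 1.50 Å long (0.23), C8-H8 is 1.12 Å long (0.87), O1-H1 is 1.02 Å long (0.63).

Where does the top of the path come? According to the calculation, the transition state comes at 40% of the stretch of the path in which the bonds change. On its position, the blind forecast that the transition state would be late does not hold: judged by how far the bond changes have come, the transition state is central. The height found there is a 30.7 kcal/mol barrier in electronic energy above the complex of the two partners at B3LYP-D3(BJ)/def2-SVP in the gas phase. On the same geometries the calculation also gives a 36.1 kcal/mol barrier in electronic energy above the complex of the two partners at ωB97M-V/def2-TZVP//B3LYP-D3(BJ)/def2-SVP in the gas phase. As for the height, the blind forecast of 30.0 kcal/mol for the barrier in electronic energy above the complex of the two partners at B3LYP-D3(BJ)/def2-SVP in the gas phase came out 0.7 kcal/mol too low, which counts as a hit.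

Next, go beyond the top and look at the same four bonds again, above all at the two that hold H8. In the calculation, 76% into the stretch of the path in which the bonds change, the electronic energy at B3LYP-D3(BJ)/def2-SVP in the gas phase stands at 17.2 kcal/mol above the complex of the two partners; C9-H8 is 1.17 Å long (bond order 0.77), N3-H1 is 1.02 Å long (0.86), C8-H8 is 1.72 Å long (0.13), O1-H1 is 1.84 Å long (0.05).

Do the four bonds change as one, or in a sequence? For the two hydrogens the calculation says that along the path O1-H1 changes before C8-H8, and along the path N3-H1 changes before C9-H8. The halfway marks show where this happens: N3-H1 reaches half of its change at 20% of the stretch of the path in which the bonds change, while C9-H8 reaches half of its change at 57% of that stretch. On the course of the path, the blind forecast that the path would run in two stages does not hold: the path has a single stage. That leaves the two bonds to H8 themselves, and on their sequence the forecast that C8-H8 would change before C9-H8 along the path stays open: the calculation does not settle it.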